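The bonds to be made in `[CH:4]#[N+:7][NH-:2].CC(=O)[C:5]1=[CH:3]C(=O)C=CC1=O>>CC(=O)[C@@:5]12C(=O)C=CC(=O)[C@@H:3]1[NH:2][N:7]=[CH:4]2` are C4-C5 and N2-C3, and the bonds that give up order are C4-N7 and C5-C3. The step drawn here, read from left to right, is a 1,3-dipolar cycloaddition of a nitrile imine to an alkene. The nitrile imine is a chain of three heavy atoms. C4 carries one hydrogen and is triply bonded to N7, which bears a formal positive charge. N7 is singly bonded to N2, which carries one hydrogen and a formal negative charge. These two hydrogens are the only substituents on the chain. The alkene partner is a quinone: a six-membered ring with two ketone carbonyl groups opposite each other and two ring carbon-carbon double bonds. Its reacting double bond is C5-C3. C5 carries an acetyl group and C3 carries a hydrogen, and each of these two atoms is also bonded to one ring carbonyl carbon. The remaining ring double bond stands between two unlabelled carbons that each carry a hydrogen. C4, the end of the chain, bonds to the acetyl-bearing C5, and N2, the other end, bonds to the hydrogen-bearing C3. C4-N7 drops to a double bond and C5-C3 drops to a single bond. N7-N2 is drawn as a single bond on both sides of the reaction. The product holds a new five-membered ring of C4, C5, C3, N2 and N7, fused to the six-membered ring at C5-C3. Both formal charges are gone, C5 now bears four carbon neighbours, and C3 bears N2 beside its hydrogen. Gas phase, electronic energies, barriers from the complex of the two partners; the geometries come from B3LYP-D3(BJ)/def2-SVP. A complex of the two molecules lies 11.0 kcal/mol below them at B3LYP-D3(BJ)/def2-SVP, and the saddle point 5.9 kcal/mol below them: counted from the separated molecules the barrier would be negative, so the barriers here count from the complex. One caution: in a basis of this size each partner borrows the other's basis functions once the two are close, which lowers the complex and the transition state by a few kcal/mol against the separated molecules (basis-set superposition). From B3LYP-D3(BJ)/def2-SVP to ωB97M-V/def2-TZVP this step's barrier goes from 5.1 kcal/mol to 5.1 kcal/mol: by 0.0 kcal/mol. Among the 285 steps of its class computed alike the median move is +1.8 kcal/mol; between +0.5 kcal/mol and +3.1 kcal/mol lie eight of ten: this step lies under the lower end of that span. For a next step of this class computed alike: add the class's median to the barrier at B3LYP-D3(BJ)/def2-SVP and allow for 1.3 kcal/mol: in eight of ten or more of these steps the sum lay that near the barrier at ωB97M-V/def2-TZVP. This step's own sum, 6.9 kcal/mol, misses its barrier at ωB97M-V/def2-TZVP by 1.8 kcal/mol: more than the allowance; with nothing added the two barriers lie 0.0 kcal/mol apart; this step is itself among the 285 steps counted.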